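Notes to self, this step, reactant end of the path first: two separate molecules, and everything to reason from sits in their structures.

The step as drawn: `CC(=O)[C:1]#[N+:4][N-:9]C.N#C[C:6](C#N)=[CH2:2]>>CC(=O)[C:1]1=[N:4][N:9](C)[C:6](C#N)(C#N)[CH2:2]1`

As drawn, from left to right, this step is a 1,3-dipolar cycloaddition of a nitrile imine to an alkene.

Take the left side apart. In `CC(=O)[C:1]#[N+:4][N-:9]C` there is a chain of three atoms, C1, N4 and N9. C1 carries an acetyl group and is drawn with a triple bond to N4. N4 has the formal plus charge, and N9 has the formal minus charge and a methyl group. The other partner is `N#C[C:6](C#N)=[CH2:2]`: C6 holds two cyano groups and is joined by a double bond to C2, a methylene end. Nothing connects the two molecules yet.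

The right side is `CC(=O)[C:1]1=[N:4][N:9](C)[C:6](C#N)(C#N)[CH2:2]1`, a five-membered ring. Going round it: C1 to N4, N4 to N9, N9 to C6, C6 to C2, C2 back to C1. The acetyl group is on C1, the methyl group on N9, both cyano groups on C6, and C2 is a ring methylene.

Reading across, two bonds form, C1-C2 and N9-C6. These join the two ends of the three-atom chain to the two carbons of the double bond: C1 pairs with the methylene end, N9 with the carbon that holds the cyano groups. C2-C6 drops to a single bond. C1-N4 is drawn triple on the left and double on the right.

Three things to work out. How high is the barrier? Where on the path does the transition state lie? Do C1-C2 and N9-C6 change together, or one after the other?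

Conventions for these notes: barriers are counted from the complex of the two partners; unless something else is named they are given in electronic energy, in the gas phase, at B3LYP-D3(BJ)/def2-SVP. For the bonds, charges are IAO charges and bond orders are Wiberg bond orders in the IAO basis.

The two distances to keep an eye on are C1 to C2 and N9 to C6, the gaps that the ring has to close. At 1% of the stretch of the path in which the bonds change the electronic energy at B3LYP-D3(BJ)/def2-SVP in the gas phase is 0.9 kcal/mol above the complex of the two partners, with C1-C2 at 2.51 Å (bond order 0.12), N9-C6 at 2.83 Å (0.04).

How high is the top of the climb? The calculation finds a barrier of 1.5 kcal/mol in electronic energy above the complex of the two partners at B3LYP-D3(BJ)/def2-SVP in the gas phase. Beside it stands a barrier of 3.4 kcal/mol in electronic energy above the complex of the two partners at ωB97M-V/def2-TZVP//B3LYP-D3(BJ)/def2-SVP in the gas phase.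

And where does that saddle point sit? The transition state comes at 15% of the stretch of the path in which the bonds change. Judged by how far the bond changes have come, the transition state is early.

Now go past the saddle point and look at C1-C2 and N9-C6 again, each with its length and its bond order, and hold both pairs of values against those at the start of the stretch. At 76% of the stretch of the path in which the bonds change the electronic energy at B3LYP-D3(BJ)/def2-SVP in the gas phase is 23.8 kcal/mol below the complex of the two partners, with C1-C2 at 1.54 Å (bond order 0.94), N9-C6 at 2.07 Å (0.52). The point at 76% of that stretch is not the path's end: its energy stands 27.6 kcal/mol above the minimum at the product end of the path. The step has a -51.4 kcal/mol reaction energy in electronic energy between the minima at the two ends of the path at B3LYP-D3(BJ)/def2-SVP in the gas phase.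

What about the two new bonds, then: together, or one after the other? C1-C2 is half changed at 30% of the stretch of the path in which the bonds change, and N9-C6 is half changed at 72% of that stretch. Along the path N9-C6 lags behind C1-C2. For steps of this kind the more reliable ωB97M-V/def2-TZVP puts the reaction energy about 7 kcal/mol lower than B3LYP-D3(BJ)/def2-SVP does, which would make it about -58 kcal/mol for this step.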